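`C[C:6](/[CH:4]=[C:9](/Oc1ccccc1)[CH:5]=[CH2:3])=[C:7]=O`

Which bonds between C3, C4, C5, C6, C7 and C9 have to be made and broken in `C[C:6](/[CH:4]=[C:9](/Oc1ccccc1)[CH:5]=[CH2:3])=[C:7]=O>>C[C:6]1=[CH:4][C:9](Oc2ccccc2)=[CH:5][CH2:3][C:7]1=O`?

As drawn, from left to right, this step is a six-electron ring closure of a dienylketene to a cyclohexa-2,4-dienone.

Start with the reactant and read along its open chain. C7 is the ketene carbon: it carries the oxygen by a double bond and is joined to C6 by a second double bond. C6 bears a methyl group and is joined by a single bond to C4, a carbon with one hydrogen. C4 stands in a double bond to C9. C9 has no hydrogen; it bears a phenoxy group through that group's oxygen, and a single bond joins it to C5. C5 carries one hydrogen and stands in a double bond to C3, a methylene end with two hydrogens. The six carbons C7, C6, C4, C9, C5 and C3 thus form a chain with C7 and C3 at its two ends.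

One bond forms: C7-C3, between those two ends. No bond breaks; the other five changes are changes of order. C7-C6 drops to a single bond, and so do C4-C9 and C5-C3. C6-C4 rises to a double bond, and C9-C5 rises to a double bond. The oxygen on C7 stays doubly bonded, and every hydrogen stays on its carbon.

What is new on the right is a six-membered carbon ring. In it C7 is a ketone carbon with C3 and C6 as its neighbours, and C3 is a ring methylene. The methyl group now stands on a ring double bond at C6, and the phenoxy group on a ring double bond at C9.

Counted from the minimum at the reactant end of the path; in this class one molecule passes through the saddle point; all at B3LYP-D3(BJ)/def2-SVP, geometries and harmonic frequencies too, as an ideal gas at 298.15 K and 1 atm. The Gibbs free energy of activation is the electronic barrier plus the changes in zero-point energy and thermal enthalpy, plus the entropy term, which is minus the temperature times the change in entropy. 7.7 kcal/mol in electronic energy, 8.3 kcal/mol in free energy: a correction of +0.6 kcal/mol. By itself the entropy term is +1.7 kcal/mol: on one molecule's way to the saddle point, translation and nearly all rotation stay as they were. 53 reactions counted for the class: a median correction of +1.0 kcal/mol, four in five between +0.6 kcal/mol and +1.2 kcal/mol; here it lies at the lower end of that range. Adding 1.0 kcal/mol to the electronic barrier of each of these reactions gave the one in free energy to within 0.4 kcal/mol in at least four cases in five: the margin to keep. Here: 7.7 kcal/mol plus 1.0 kcal/mol makes 8.7 kcal/mol, against 8.3 kcal/mol computed: 0.4 kcal/mol apart, inside the margin.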